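`C/[C:6](=[CH:4]/[C:7](C(F)(F)F)=[O:9])[O:8][C:2](=O)c1ccccc1F>>C[C:6](/[CH:4]=[C:7](/C(F)(F)F)[O:9][C:2](=O)c1ccccc1F)=[O:8]`

`CC[C:2](=O)[O:8]/[C:6](C)=[CH:4]\[C:7](C(F)(F)F)=[O:9]>>CC[C:2](=O)[O:9]/[C:7](C(F)(F)F)=[CH:4]\[C:6](C)=[O:8]`

Read from left to right, both reactions drawn here are of one class: each is a 1,5-shift of an acyl group between the two oxygens of an enol ester of a 1,3-dicarbonyl compound.

Both reactions share one frame: a chain of five atoms, O8-C6-C4-C7-O9, in which C6 carries a methyl group, C4 a hydrogen and C7 a trifluoromethyl group. In each reactant, O8 is the enol oxygen, singly bonded to C6 and to the acyl carbon C2. C6 and C4 are joined by the carbon-carbon double bond, and O9 is the ketone oxygen on C7. The bond O9-C2 forms and the bond O8-C2 breaks, so the acyl group passes from one end of the chain to the other. Within the chain, C6-O8 rises to a double bond, O9-C7 drops to a single bond, C7-C4 rises to a double bond and C4-C6 drops to a single bond.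

The one group that is changed stands on C2. In the 2-fluorophenyl member, C2 carries a benzene ring with a fluorine atom on the ring carbon next to the point of attachment; in the ethyl member, C2 carries an ethyl group. C2 gains the bond to O9 and loses the bond to O8, so the changed group sits directly on a reacting atom. Each product is again an enol ester: O9 is now the enol oxygen on C7, which bears the trifluoromethyl group, while C6 and O8 form the carbonyl of a methyl ketone.

Two barriers that lie 1.0 kcal/mol or less apart count as too close to call; each structure is the one optimised at B3LYP-D3(BJ)/def2-SVP, whatever the level of its energy; the barriers are given in electronic energy, in the gas phase; the zero of both barriers is the reactant at its lowest located minimum.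

At B3LYP-D3(BJ)/def2-SVP the calculation gives 13.8 kcal/mol for the 2-fluorophenyl member and 13.4 kcal/mol for the ethyl member; the gap, 0.4 kcal/mol, is too close to call.

The 2-fluorophenyl member's barrier stands at 14.6 kcal/mol and the ethyl member's at 13.3 kcal/mol at B3LYP-D3(BJ)/def2-TZVP; the ethyl member's is the lower by 1.3 kcal/mol.

Between B3LYP-D3(BJ)/def2-SVP and B3LYP-D3(BJ)/def2-TZVP the two barriers move by +0.8 kcal/mol (the 2-fluorophenyl member) and -0.1 kcal/mol (the ethyl member); taken as the ethyl member's barrier less the 2-fluorophenyl member's, the gap is -0.4 kcal/mol at B3LYP-D3(BJ)/def2-SVP and -1.3 kcal/mol at B3LYP-D3(BJ)/def2-TZVP, a move of 0.9 kcal/mol.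

For the 311 pairs counted in this class, which 235 reactions make up, the sizes of the moves have these medians: 0.3 kcal/mol for a barrier, 0.3 kcal/mol for a gap; for eight of ten gaps the move is 0.7 kcal/mol or less; where the gap is called at B3LYP-D3(BJ)/def2-SVP, in 175 pairs, the order holds at B3LYP-D3(BJ)/def2-TZVP in 144, turns in none and is too close to call in 31; this pair is among those counted.

For a further pair of this class, the estimate of the gap at B3LYP-D3(BJ)/def2-TZVP is the gap at B3LYP-D3(BJ)/def2-SVP, to within 0.7 kcal/mol in eight cases of ten; the barriers themselves move no further in this class: 0.3 kcal/mol in the median against 0.3 kcal/mol; none of these numbers says how accurate either level is.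

This pair's gap moves by 0.9 kcal/mol, beyond the allowance of 0.7 kcal/mol; too close to call at B3LYP-D3(BJ)/def2-SVP, the pair's order is called at B3LYP-D3(BJ)/def2-TZVP: the ethyl member has the lower barrier.

How often such an estimate holds was counted on some computed cases of the class; for further cases it may hold less often.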